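`[CH:3]#[N+:2][S-:9].FC(F)(F)Oc1ccc([C:4]#[N:6])cc1`

Take the bonds by their atom labels, C3-N6, S9-C4, C3-N2 and N6-C4, and read them off this reaction: `[CH:3]#[N+:2][S-:9].FC(F)(F)Oc1ccc([C:4]#[N:6])cc1>>FC(F)(F)Oc1ccc(-[c:4]2[s:9][n:2][cH:3][n:6]2)cc1`. As drawn, from left to right, this step is a 1,3-dipolar cycloaddition of a nitrile sulfide to a nitrile.

What are you looking at on the left? The first molecule, `[CH:3]#[N+:2][S-:9]`, is a chain of three heavy atoms. C3 carries one hydrogen and is triple-bonded to N2, and N2 is joined to S9. As drawn, N2 bears a formal positive charge and S9 a formal negative charge. The second molecule, `[N:6]#[C:4]c1ccc(OC(F)(F)F)cc1`, is a benzene ring with two groups para to each other: a cyano group, made up of C4 and N6, and a trifluoromethoxy group, joined to the ring through its oxygen. C4 is triple-bonded to N6, and its one other neighbour is a carbon of the benzene ring. N6 has no other neighbour.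

Which atoms have to meet? C3, at one end of the chain, meets N6, and C3-N6 forms. S9, at the other end, meets C4, and S9-C4 forms. Does anything break outright? Nothing does. C3-N2 and N6-C4 are drawn triple on the left, and on the right each is a bond of the new ring.

And what is new on the right? A five-membered thiadiazole ring of one sulfur, two nitrogens and two carbons, with the formal charges gone. C3 keeps its hydrogen, and C4 keeps the benzene ring, whose trifluoromethoxy group stays as it was.

The geometries come from B3LYP-D3(BJ)/def2-SVP; the barriers, electronic energies in the gas phase, count from the separated molecules. From B3LYP-D3(BJ)/def2-SVP to ωB97M-V/def2-TZVP this step's barrier goes from 4.5 kcal/mol to 8.5 kcal/mol: by +4.0 kcal/mol. In its class, 32 steps computed alike, the same change comes to +3.6 kcal/mol in the median and to between +2.9 kcal/mol and +4.1 kcal/mol in eight of ten: this step lies inside that span. A next step of this class computed alike: its barrier at B3LYP-D3(BJ)/def2-SVP plus the class's median, give or take 0.7 kcal/mol, is what to expect at ωB97M-V/def2-TZVP: it held in eight of ten or more of these steps. For this step too the sum came within the allowance: 8.1 kcal/mol, 0.4 kcal/mol from its barrier at ωB97M-V/def2-TZVP; taken as it is, the barrier at B3LYP-D3(BJ)/def2-SVP misses that at ωB97M-V/def2-TZVP by 4.0 kcal/mol; this step is itself among the 32 steps counted.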